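Look at what sits on the reacting atoms in `CC1(C)CCC[C@]2([C@@H](C(=CC[C@H]12)C=O)C[CH:4]=[O:7])C.C/[CH:10]=[CH:5]/[N:2]1[C@H]([C:1](=O)[OH:8])CCC1>>[O-:8][C:1](=O)[C@H]1/[N+:2](=[CH:5]\[C@@H:10]([C@@H:4]([OH:7])C[C@H]2[C@@]3(CCCC(C)(C)[C@H]3CC=C2C=O)C)C)CCC1`. C4 is an aldehyde carbon, double-bonded to O7, and a methylene group joins it to the ring system of the substrate. In the propanal proline enamine, C10 carries a methyl group and is double-bonded to C5, and C5 sits on N2, the nitrogen of a five-membered ring. Next to N2 that ring holds the carboxylic acid group, whose carbon is C1, with H8 on O8.

What must change? C4-C10 forms and O7-H8 forms, while H8-O8 breaks. C5-C10 becomes single, N2-C5 rises to a double bond and C4-O7 turns into a single bond. In the product N2 carries a positive formal charge and O8 a negative one.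

The change drawn is an addition of a proline enamine to an aldehyde.

What would you expect from the structures alone? The forecaster reasoned that weak contact between the acid and the aldehyde would bind the partners, and it expected the proline ring to add contact with the substrate. The forecaster thought that charge separating in the gas phase would cost energy at the saddle point, but it expected help from the acid to reduce that cost. It judged that the surroundings of the aldehyde would add a small penalty without blocking approach. The forecaster concluded that the saddle point should lie above the separated molecules.

And the overall energy? The forecaster reasoned that trading a carbonyl pi bond and an enamine pi bond for a carbon-carbon sigma bond and a hydroxyl group should pay, but it expected a penalty for separated charge in the gas phase. It thought that weak contact from the new hydroxyl group to the carboxylate would recover much of that penalty. The forecaster concluded that the step should release energy.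

From here on, energies are gas-phase electronic energy, counted from the separate molecules, where nothing else is named.

A neural network potential named OrbMol v2 yielded both energies and geometries.

How high is the saddle point? The computation yields a barrier of 5.6 kcal/mol, in electronic energy, above the isolated molecules. A single initial conformer underlies the barrier.

The blind guess of 5.0 kcal/mol for the barrier in electronic energy above the separate molecules ended up 0.6 kcal/mol too low.

What about another kind of energy? The treatment of low modes after Grimme places each vibration's entropy between that of a harmonic oscillator and that of a free rotor, the softer the vibration the closer to the rotor, while zero-point energy and enthalpy stay harmonic. With it you read a barrier of 22.2 kcal/mol, in free energy (298 K, 1 atm, low modes treated after Grimme), above the separate molecules.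

Free energy in place of electronic energy raises the barrier counted from the isolated molecules by 16.6 kcal/mol.

Where do you count from? Two zeros are on offer. Move the zero and you read a barrier of 15.6 kcal/mol, in electronic energy, above the two partners' complex.

From the complex of the two partners the electronic barrier is 10.0 kcal/mol higher than from the isolated molecules.

In free energy you read a barrier of 16.9 kcal/mol, in free energy, above the complex of both partners.

Where does the step lead? This step has a reaction energy of -10.8 kcal/mol, in electronic energy, between the separate, relaxed molecules of both sides.

The blind guess of -12.0 kcal/mol for the reaction energy in electronic energy between the isolated, relaxed molecules of both sides came out 1.2 kcal/mol too low.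

The step shows a reaction energy of -0.8 kcal/mol, in electronic energy, from the first minimum to the last (the zero here is the complex, not the separate molecules). The potential approximates ωB97M-V in def2-TZVPD. The energy of the saddle point was lowered by three tenths of a kcal/mol, to match DFT on related steps. Zero-point energy is not part of the electronic energies, while a hydrogen moves in this step.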